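Stand with me at the reactant end of the path, where every bond is still as drawn on the left: `[CH2:7]=[O+:8][O-:2].Clc1ccccc1C[OH:3]>>Clc1ccccc1C[O:3][CH2:7][O:8][OH:2]`. The step drawn here, read from left to right, is a gas-phase addition of the O-H bond of a single water or alcohol molecule across a carbonyl oxide.

What do you have in front of you? Take the carbonyl oxide. It is a chain of three heavy atoms, C7, O8 and O2. C7 is joined to O8 by a double bond, and O8 is joined to O2 by a single bond. O8 carries the formal positive charge, O2 the formal negative charge. C7 bears two hydrogens, so this carbon end of the chain is a plain methylene end, with hydrogen as its one kind of substituent.

And the other molecule? Its reacting atom is the hydroxyl oxygen O3, which carries H3 on one side and a methylene carbon on the other. That methylene carbon stands on a benzene ring, a ring of six carbons, and the neighbouring ring carbon bears a chlorine atom. The group on O3 is therefore a benzyl group with chlorine at the ortho position.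

Which bonds must change? Compare the two sides of the drawing, atom by atom. On the right, O3 is bound to C7, so C7-O3 forms. H3 has left O3, so O3-H3 breaks. The former H3 now stands on O2, so O2-H3 forms. That makes two bonds formed and one broken. C7-O8 drops to a single bond, and O8 stays joined to O2.

Where does that leave each atom? C7 keeps its two hydrogens and now stands between two oxygens, O3 and O8. O2 closes the chain as the end of a hydroperoxide group. The formal charges on O8 and O2 are gone, and the product is a neutral molecule with a single chain running from the benzyl group through O3, C7, O8 and O2 to H3. The ring and its chlorine atom are drawn alike on both sides. The atoms that change partners are C7, O3, O2 and H3.

Counted from the complex of the two partners, the energies are electronic, at B3LYP-D3(BJ)/def2-SVP in the gas phase; how far a bond has come is measured by the share made of its change in Wiberg bond order from end to end of the path. The barrier comes to 7.3 kcal/mol, the reaction energy to -38.6 kcal/mol. The saddle point has C7-O3 at 2.02 Å (bond order 0.33), O2-H3 at 1.49 Å (bond order 0.26) and O3-H3 at 1.06 Å (bond order 0.62). 23%: so far, on the mean, the three forming and breaking bonds have come at the saddle point; over 79 steps of the class, computed alike, the median is 27%, and the middle eight tenths run from 20% to 32%: this step lies inside that span. Cut in two at their median reaction energy, -31.0 kcal/mol, these steps part so: the more downhill half has its saddle points at a median of 23%, the other half at 29%: in this class the bonds have come less far at the saddle points of the more downhill steps; this step is of the more downhill half. Three classes, computed alike and ordered by their median reaction energies, each with that median and, behind it, the median of how far the bonds have come at its saddle points: 263 steps of the kind a 1,3-dipolar cycloaddition of an azomethine ylide to an alkene: -43.1 kcal/mol, 26%; this step's own class, 79 steps: -31.0 kcal/mol, 27%; 162 steps of the kind a 1,3-shift of a silyl group from nitrogen to oxygen: +4.6 kcal/mol, 52%. A next step of this step's class has 7 points to allow for around the class's median: eight of ten or more of its steps keep within that; less far the more downhill that next step is.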